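In `Clc1ccccc1[C:5](/[CH:1]=[CH:8]\[CH:4]=[CH2:9])=[O:3]>>Clc1ccccc1[C:5]1=[CH:1][CH:8]=[CH:4][CH2:9][O:3]1` exactly one bond has to be made, C9-O3, and none has to be broken outright. The remaining five bonds that change only shift their order. C4-C8 rises to a double bond, and so does C1-C5. C9-C4 drops to a single bond, as do C8-C1 and C5-O3.

Read along the chain of the reactant `[CH2:9]=[CH:4]/[CH:8]=[CH:1]\[C:5](=[O:3])c1ccccc1Cl`, the atoms run O3, C5, C1, C8, C4, C9, with double bonds at C5-O3, C8-C1 and C9-C4 and single bonds between them. As drawn, C5 and C4 stand on the same side of the double bond C8-C1. A link from O3 to C9 joins the two ends of that chain. The product `Clc1ccccc1[C:5]1=[CH:1][CH:8]=[CH:4][CH2:9][O:3]1` holds a six-membered ring of five carbons and one oxygen. Its double bonds stand at C1-C5 and C4-C8, so three double bonds on the left become two double bonds and one new single bond on the right. Every atom keeps its hydrogens: C1, C8 and C4 carry one each on both sides and C9 carries two, so no hydrogen moves. O3, the carbonyl oxygen of the reactant, is the ring oxygen of the product, bonded to C5 and C9. C5 keeps the chlorinated aryl ring on both sides, with chlorine on the aryl carbon next to the point of attachment, and none of the aryl bonds is among those that change. C9, a terminal methylene carbon in the reactant, is the saturated carbon of the ring in the product, between O3 and C4. What the drawing leaves open is how high the saddle point between these two structures stands.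

Energies are electronic, at B3LYP-D3(BJ)/def2-SVP; the barrier is counted from the minimum at the reactant end of the path; each number in a solvent rests on single points at the gas-phase geometries and is set against the gas phase; 0.5 kcal/mol or less counts as about the same. For this ring closure the calculation finds a barrier of 16.7 kcal/mol in the gas phase. In acetonitrile the conductor-like model raises the barrier by 0.4 kcal/mol and SMD lowers it by 0.2 kcal/mol: both count as about the same as in the gas phase. In toluene the conductor-like model raises the barrier by 0.2 kcal/mol and SMD lowers it by 0.3 kcal/mol: both count as about the same as in the gas phase. Acetonitrile and toluene leave the barrier about where the other does, 0.2 kcal/mol apart, both in the conductor-like model. By charge is meant the IAO charge. The labelled atoms are O3 and the five carbons C5, C1, C8, C4 and C9 of the chain as drawn; at them C9-O3 forms, C4-C8 and C1-C5 rise to double bonds, and C9-C4, C8-C1 and C5-O3 drop to single bonds. Signs aside, the labelled atoms bear about as much charge at the transition state as at the reactant end of the path. In every 100 steps computed alike whose labelled atoms bear about as much charge, signs aside, at the transition state, acetonitrile in the conductor-like model lowers the barrier in 54, raises it in 13 and leaves it about the same in 33: this step belongs to the 33 with about the same barrier; in SMD acetonitrile leaves this step's barrier about the same.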